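Student: When the nitrile oxide `CC(C)[C:6]#[N+:2][O-:3]` adds to the bromoalkene `[CH2:8]=[C:4](C)Br`, how do I follow the ring closing, and where along the way does the energy peak?

Tutor: Begin with the bonds. C6-C8 forms and O3-C4 forms; these are the two new bonds, and nothing in the drawing breaks outright. With labels the whole change is `CC(C)[C:6]#[N+:2][O-:3].C[C:4](Br)=[CH2:8]>>CC(C)[C:6]1=[N:2][O:3][C@:4](C)(Br)[CH2:8]1`. In the nitrile oxide, C6 carries the isopropyl group and is triply bonded to N2, which bears a formal positive charge; O3 sits on N2 with a formal negative charge. In the alkene, C4 carries the methyl group and the bromine, and C8 is the methylene end. In the product, C6-N2 drops to a double bond and C8-C4 drops to a single bond. The formal charges on N2 and O3 are gone. The product ring has five members: C6, N2, O3, C4 and C8. C4 ends up bonded to oxygen, bromine, methyl and the ring methylene, so it is a stereocentre.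

The drawing leaves three things open. How high is the climb? Where on the path does the top lie? Do the two new bonds close at one pace, or does one run in front of the other?

Two conventions are needed for what comes next. On the bonding side, charges are IAO charges and bond orders are Wiberg bond orders in the IAO basis. On the energy side, what follows is electronic energy at B3LYP-D3(BJ)/def2-SVP in the gas phase wherever nothing else is named, with each barrier counted from the complex of the two partners.

Now walk the path from the reactant end, keeping your eye on the two gaps that have to close, the one between C6 and C8 and the one between O3 and C4. In the calculation, at 1% of the stretch of the path in which the bonds change the electronic energy at B3LYP-D3(BJ)/def2-SVP in the gas phase is 11.0 kcal/mol above the complex of the two partners, with C6-C8 at 2.52 Å (bond order 0.06), O3-C4 at 2.66 Å (0.05). Note the two distances and the two bond orders side by side; those are the quantities to carry along.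

Next, the top of the profile. Where does it lie? In the computed path, the transition state comes at 29% of the stretch of the path in which the bonds change. The reacting atoms there form a ring of five atoms. How high is it? The geometry's own level yields a barrier of 17.1 kcal/mol in electronic energy above the complex of the two partners at B3LYP-D3(BJ)/def2-SVP in the gas phase. A single-point energy on the same geometry puts beside it a barrier of 20.0 kcal/mol in electronic energy above the complex of the two partners at ωB97M-V/def2-TZVP//B3LYP-D3(BJ)/def2-SVP in the gas phase.

Beyond the top, look at the same two contacts again, now toward the product end, and ask how each stands against a normal single bond between those atoms. The computed path shows that at 75% of the stretch of the path in which the bonds change the electronic energy at B3LYP-D3(BJ)/def2-SVP in the gas phase is 13.7 kcal/mol below the complex of the two partners, with C6-C8 at 1.60 Å (bond order 0.93), O3-C4 at 1.88 Å (0.67).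

That leaves the question of pace. How does the closing of one bond stand against the closing of the other over the whole stretch? Each bond has a midpoint of its own change. For the carbon-carbon bond, C6-C8 is half changed at 39% of the stretch of the path in which the bonds change. For the oxygen-carbon bond, O3-C4 is half changed at 59% of that stretch. As for the sequence, along the path O3-C4 lags behind C6-C8.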